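I start with what is drawn. The reactant is `[H]/[N:2]=[CH:7]/[C:5](O)=[C:4](\N)O`. C7 carries H7 and is double-bonded to N2, which has its own hydrogen. C7 is joined to C5. C5 bears a hydroxyl group and is double-bonded to C4. C4 bears an amino group and a hydroxyl group. The product is `N[CH:4](O)[C:5](O)=[C:7]=[NH:2]`. There the former H7 sits on C4.

Now the bonds. C7-H7 breaks. C4-H7 forms. C4-C5 drops to a single bond. C5-C7 rises to a double bond. That leaves C7 with a double bond on each side. C4 and C7 are not neighbours; C5 stands between them. So H7, C7, C5 and C4 close a ring of four atoms at the transition state, and N2 stays outside it.

What would one expect from this alone? The forecaster reasoned that a hydrogen shared between two carbons that are not adjacent should be costly to move. It thought that the hydroxyl and amino groups would help only slightly. The forecaster judged the product to be less stable than the reactant, so it expected a transition state on the product side. The forecaster argued that only one hydrogen moves, so the two bonds to H7 should change in step. It expected no intermediate, and it pictured one continuous passage over one saddle.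

I fix the conventions next. For the energies, barriers are counted from the minimum at the reactant end of the path; unless something else is named they are given in electronic energy, in the gas phase, at B3LYP-D3(BJ)/def2-SVP. For the bonds, the bond orders are of Wiberg's kind, in the IAO basis and the charges are IAO charges.

Now I walk the path from the reactant end. I look at H7 and its two carbons near the start of the stretch. The calculation finds that 7% into the stretch of the path in which the bonds change, the electronic energy at B3LYP-D3(BJ)/def2-SVP in the gas phase stands at 57.3 kcal/mol above the minimum at the reactant end of the path; C4-H7 is 2.02 Å long (bond order 0.04), C7-H7 is 1.14 Å long (0.85).

Next question: how high is the top? The path's summit stands as a barrier in electronic energy above the minimum at the reactant end of the path at B3LYP-D3(BJ)/def2-SVP in the gas phase that comes to 75.5 kcal/mol. Single points on the same geometry give a barrier in electronic energy above the minimum at the reactant end of the path at ωB97M-V/def2-TZVP//B3LYP-D3(BJ)/def2-SVP in the gas phase that comes to 77.7 kcal/mol. On the height, the blind forecast of 58.0 kcal/mol for the barrier in electronic energy above the minimum at the reactant end of the path at B3LYP-D3(BJ)/def2-SVP in the gas phase lies 17.5 kcal/mol under the calculated value.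

Where along the stretch is that top? The transition state lies at 51% of the stretch of the path in which the bonds change. As to its position, the blind forecast that the transition state would be late does not hold: judged by how far the bond changes have come, the transition state is central.

I move on, past the summit, toward the product end. Again I watch H7 between C7 and C4. In the computed path, 74% into the stretch of the path in which the bonds change, the electronic energy at B3LYP-D3(BJ)/def2-SVP in the gas phase stands at 66.3 kcal/mol above the minimum at the reactant end of the path; C4-H7 is 1.26 Å long (bond order 0.71), C7-H7 is 1.72 Å long (0.13).

How does the path look as a whole? The blind forecast that the path would run in one stage holds: the path runs in one stage.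

One question is left: the sequence of the two bonds to H7. I take the midpoint of each change. On the one side C7-H7 is half changed at 48% of the stretch of the path in which the bonds change, and on the other C4-H7 is half changed at 55% of that stretch. Regarding the sequence, the blind forecast that the two bonds would change together along the path has the numbers leaning against it: they put C7-H7 ahead, though not by enough on every measure for a firm call.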